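Reading the groups off `C/[C:1]([C:4]#N)=[CH:2]/[N:6](C)C>>C[N:6](C)[C:4]#N.C[C:1]#[CH:2]`: C1 bears a methyl group and the cyano group through C4, and C2 bears one hydrogen and the dimethylamino nitrogen N6. The bonds that change in this step: a carbon-nitrogen bond forms, a carbon-carbon bond breaks, a carbon-nitrogen bond breaks and a carbon-carbon double bond becomes a triple bond; the members of its class, steps that start from one molecule, drawn from a public data set and recomputed here, share this pattern. For the class it counts which bonds change and which of them share an atom, nothing else in the molecule; no member has more than 10 non-hydrogen atoms.

The reactant is a single open-chain molecule, an enamine that also carries a nitrile, with no formal charge on any atom and no ring in the drawing. Its double bond is drawn with C4 and N6 on the same side and with the methyl group on C1 on the side across from N6. Each of C1, C2, N6 and C4 stands in two of the four changing bonds. At N6, the bond N6-C2 breaks and N6-C4 forms. At C4, the partner changes from C1 to N6 as C1-C4 breaks. C1-C2 rises to a triple bond. At the saddle point the reacting atoms C1, C2, N6 and C4 form a ring of four atoms. The one molecule ends up as two: in dimethylcyanamide, N6 now bears the cyano group beside its two methyl groups, and in propyne, the new triple bond joins C1, which now bears only its methyl group, to C2, which now bears only its hydrogen.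

Electronic energies in the gas phase, barriers from the minimum at the reactant end of the path; both levels on geometries from B3LYP-D3(BJ)/def2-SVP. At B3LYP-D3(BJ)/def2-SVP this step's barrier is 95.8 kcal/mol, at ωB97M-V/def2-TZVP 99.3 kcal/mol: a move by +3.5 kcal/mol. Its class, 56 steps computed alike, has a median of +0.5 kcal/mol for that change, with eight of ten from -3.4 kcal/mol to +5.5 kcal/mol: this step lies inside that span. A small median move, +0.5 kcal/mol: the allowance is what to mind; for a next step computed alike expect the barrier at ωB97M-V/def2-TZVP within 5.0 kcal/mol of its barrier at B3LYP-D3(BJ)/def2-SVP plus the class's median: eight of ten or more of the counted steps lay inside. Taken as it is, this step's barrier at B3LYP-D3(BJ)/def2-SVP misses the one at ωB97M-V/def2-TZVP by 3.5 kcal/mol; with the median added it reads 96.3 kcal/mol and misses by 3.0 kcal/mol: within the allowance. This step is itself among the 56 steps counted.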